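Bonds to account for in `C/[CH:6]=[C:5](/C)N.[H]/[N:7]=[C:8](/C)N>>C[C@@:8]1(N)[NH:7][C@:5](C)(N)[C@@H:6]1C`: C8-C6 forms, N7-C5 forms, C5-C6 drops to a single bond and C8-N7 drops to a single bond. The bonds that change in this step: a carbon-carbon bond forms, a carbon-nitrogen bond forms, a carbon-carbon double bond becomes a single bond and a carbon-nitrogen double bond becomes a single bond; the members of its class, steps that start from two molecules, drawn from a public data set and recomputed here, share this pattern. The class takes in which changing bonds share an atom and leaves out all else in a structure; in size the members go up to 10 non-hydrogen atoms. Now the molecules, for my own later reference. One of them, `C/[CH:6]=[C:5](/C)N`, is an enamine, with its double bond between C5 and C6. C5 carries a methyl group and an amino group; C6 carries a methyl group and one hydrogen. The other, `[H]/[N:7]=[C:8](/C)N`, is acetamidine, with its double bond between C8 and N7. C8 carries a methyl group and an amino group; N7 carries one hydrogen. Worth noting the pairing: each amino-bearing carbon ends up joined to the atom at the far end of the other molecule's double bond. At the saddle point C5, C6, C8 and N7 form a ring of four atoms. The product `C[C@H:6]1[C@@:5](C)(N)[NH:7][C@@:8]1(C)N` is an azetidine, a saturated ring running N7, C5, C6, C8. N7 now bears C5 and C8 beside its hydrogen, C6 bears C5 and C8 beside its methyl group and hydrogen, and C5 and C8 each hold two nitrogens, the ring nitrogen and an amino group. C5, C6 and C8 are drawn as stereocentres. Barriers from the separated molecules, in electronic energy, in the gas phase, on geometries optimised at B3LYP-D3(BJ)/def2-SVP. Between B3LYP/def2-SVP and B3LYP-D3(BJ)/def2-SVP this step's barrier moves by -9.3 kcal/mol: from 58.3 kcal/mol to 49.0 kcal/mol. That move has a median of -7.2 kcal/mol in its class (85 steps computed alike) and runs from -8.4 kcal/mol to -5.9 kcal/mol in eight of ten: this step lies under the lower end of that span. What to allow for on a next step of this class computed alike: 1.3 kcal/mol around the barrier at B3LYP/def2-SVP with the class's median added, as in eight of ten or more of these steps. This step's own barriers, 58.3 kcal/mol at B3LYP/def2-SVP and 49.0 kcal/mol at B3LYP-D3(BJ)/def2-SVP, differ by 9.3 kcal/mol; once the median is added the distance is 2.1 kcal/mol (the sum: 51.1 kcal/mol): outside the allowance. This step is one of the 85 steps counted.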